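`NC(=O)/[C:9](=[CH:4]\CCC[CH:5]=[CH2:8])[CH:7]=[CH2:6]`

In the open-chain reactant the amide group sits on C9, which is bonded to both C4 and C7, while C4 also carries a chain of three methylene groups that ends at C5. The step is drawn as `NC(=O)/[C:9](=[CH:4]\CCC[CH:5]=[CH2:8])[CH:7]=[CH2:6]>>NC(=O)[C:9]1=[CH:7][CH2:6][CH2:8][C@@H:5]2CCC[C@H:4]21`. C7 bears the methylene end C6, and C5 bears the methylene end C8. Two bonds form, C4-C5 and C6-C8. C4-C9, C7-C6 and C5-C8 each drop to a single bond, and C9-C7 rises to a double bond. The drawn product has a six-membered ring fused to a five-membered ring, and the amide group stands on the double bond of the six-membered ring. The step drawn here, read from left to right, is an intramolecular Diels-Alder reaction. At the transition state of this path the ring fusion is trans.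

From the structures, the amide group on C9 should pair poorly with the unactivated alkene of C5 and C8. The forecaster reasoned that this mismatch and the twist of a short tether would both weigh on the barrier. The forecaster expected the tether to pull C4 and C5 together, so that C4-C5 would change first and C6-C8 would come later. It reasoned that the whole change would run in one stage, through a single transition state and with no intermediate. The forecaster judged that the transition state would be central.

Unless something else is named, an energy here is an electronic energy at B3LYP-D3(BJ)/def2-SVP in the gas phase and a barrier is counted from the minimum at the reactant end of the path. The bond orders are of Wiberg's kind, in the IAO basis and the charges are IAO charges. The atoms to follow along the path are those of C4-C5 and C6-C8. In the calculation, 26% into the stretch of the path in which the bonds change, the electronic energy at B3LYP-D3(BJ)/def2-SVP in the gas phase stands at 14.3 kcal/mol above the minimum at the reactant end of the path; C4-C5 is 2.40 Å long (bond order 0.15), C6-C8 is 2.51 Å long (0.15).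

Where along this stretch does the transition state lie? 45% of the stretch of the path in which the bonds change lies before the transition state. The blind forecast that the transition state would be central does not hold: judged by how far the bond changes have come at the transition state, 36% on average (under 40% early, over 60% late), the transition state is early; the per cent of the stretch says where it lies on the way, which is another measure.

The height of that point is the next matter. The climb comes out as a barrier of 22.8 kcal/mol in electronic energy above the minimum at the reactant end of the path at ωB97M-V/def2-TZVP//B3LYP-D3(BJ)/def2-SVP in the gas phase. Beside it stands a barrier of 18.3 kcal/mol in electronic energy above the minimum at the reactant end of the path at B3LYP-D3(BJ)/def2-SVP in the gas phase. The blind forecast of 28.0 kcal/mol for the barrier in electronic energy above the minimum at the reactant end of the path at B3LYP-D3(BJ)/def2-SVP in the gas phase proved 9.7 kcal/mol too high.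

And do C4-C5 and C6-C8 change together or one after the other? The blind forecast that C4-C5 would change before C6-C8 along the path does not hold: along the path C6-C8 and C4-C5 change together. C4-C5 reaches half of its change at 54% of the stretch of the path in which the bonds change, and C6-C8 reaches half of its change at 53% of that stretch. On the form of the path, the blind forecast that the path would run in one stage holds: along the path the bonds change in one stage.

The atoms of C4-C5 and C6-C8 are worth reading once more at the next point. Here, 49% into the stretch of the path in which the bonds change, the electronic energy at B3LYP-D3(BJ)/def2-SVP in the gas phase stands at 18.1 kcal/mol above the minimum at the reactant end of the path; C4-C5 is 2.16 Å long (bond order 0.42), C6-C8 is 2.23 Å long (0.43).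

The path goes on beyond the point at 49% of that stretch: the energy there is still 54.2 kcal/mol above the minimum at the product end of the path. The calculation gives a -36.1 kcal/mol reaction energy in electronic energy between the minima at the two ends of the path at B3LYP-D3(BJ)/def2-SVP in the gas phase.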